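`[CH:7]#[N+:4][CH2-:1].C[C:2](C)=[N:5]c1ccoc1`

Two bonds have to be made, C7-C2 and C1-N5, and the drawing is `[CH:7]#[N+:4][CH2-:1].C[C:2](C)=[N:5]c1ccoc1>>C[C:2]1(C)[CH:7]=[N:4][CH2:1][N:5]1c1ccoc1`. No bond breaks as drawn. C2-N5 drops to a single bond, and C7-N4 drops from a triple to a double bond. C2 carries its two methyl groups into the product, and N5 keeps its oxygen-containing ring. Counting round the product, I pass C2, C7, N4, C1 and N5, and that closes a five-membered ring. The step drawn here, read from left to right, is a 1,3-dipolar cycloaddition of a nitrile ylide to an imine.

That settles which atoms pair up. What it leaves open is the height of the pass. I commit to one set of structures: the saddle point and the minima on both sides are optimised at B3LYP-D3(BJ)/def2-SVP. Every other level I use is a single point on those structures. So I have two questions. What barrier does each level give? How far does each one lie from the value of the geometry's own level? I fix my convention now: the level is B3LYP-D3(BJ)/def2-SVP in the gas phase, the energies are given in electronic energy and a barrier is counted from the separated molecules, unless something else is named.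

I start at the geometry's own level.

The calculation gives a barrier of 5.7 kcal/mol above the separated molecules, in electronic energy at B3LYP-D3(BJ)/def2-SVP in the gas phase. My first single point brings a barrier of 12.8 kcal/mol above the separated molecules, in electronic energy at B3LYP/6-31G(d)//B3LYP-D3(BJ)/def2-SVP in the gas phase. Next on my list comes a barrier of 5.2 kcal/mol above the separated molecules, in electronic energy at M06-2X/6-31G(d)//B3LYP-D3(BJ)/def2-SVP in the gas phase. The second basis set under that name brings a barrier of 6.5 kcal/mol above the separated molecules, in electronic energy at M06-2X/6-311+G(d,p)//B3LYP-D3(BJ)/def2-SVP in the gas phase. I turn to another name and note a barrier of 6.4 kcal/mol above the separated molecules, in electronic energy at PBE0-D3(BJ)/def2-TZVP//B3LYP-D3(BJ)/def2-SVP in the gas phase. My list closes with a barrier of 7.5 kcal/mol above the separated molecules, in electronic energy at ωB97M-V/def2-TZVP//B3LYP-D3(BJ)/def2-SVP in the gas phase.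

Now the other end of the step. What does the whole change come to? I write down a reaction energy that comes to -60.6 kcal/mol between the separate, relaxed molecules of the two sides, in electronic energy at B3LYP-D3(BJ)/def2-SVP in the gas phase. In the same order, I note a reaction energy that comes to -53.4 kcal/mol between the separate, relaxed molecules of the two sides, in electronic energy at B3LYP/6-31G(d)//B3LYP-D3(BJ)/def2-SVP in the gas phase. Then comes a reaction energy that comes to -68.2 kcal/mol between the separate, relaxed molecules of the two sides, in electronic energy at M06-2X/6-31G(d)//B3LYP-D3(BJ)/def2-SVP in the gas phase. Beside it I put a reaction energy that comes to -64.6 kcal/mol between the separate, relaxed molecules of the two sides, in electronic energy at M06-2X/6-311+G(d,p)//B3LYP-D3(BJ)/def2-SVP in the gas phase. I add a reaction energy that comes to -65.5 kcal/mol between the separate, relaxed molecules of the two sides, in electronic energy at PBE0-D3(BJ)/def2-TZVP//B3LYP-D3(BJ)/def2-SVP in the gas phase. The final entry is a reaction energy that comes to -65.5 kcal/mol between the separate, relaxed molecules of the two sides, in electronic energy at ωB97M-V/def2-TZVP//B3LYP-D3(BJ)/def2-SVP in the gas phase.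

Back to the barrier, and to my second question. I keep the same order of levels and take each one against the geometry's own.

I begin with the first single point: in electronic energy in the gas phase, the change from B3LYP-D3(BJ)/def2-SVP to B3LYP/6-31G(d)//B3LYP-D3(BJ)/def2-SVP raises the barrier, counted from the separated molecules, by 7.1 kcal/mol.

Then the next name, with its first basis set: in electronic energy in the gas phase, the change from B3LYP-D3(BJ)/def2-SVP to M06-2X/6-31G(d)//B3LYP-D3(BJ)/def2-SVP moves the barrier, counted from the separated molecules, by 0.5 kcal/mol: the two values count as about the same.

Its second basis set comes now: in electronic energy in the gas phase, the change from B3LYP-D3(BJ)/def2-SVP to M06-2X/6-311+G(d,p)//B3LYP-D3(BJ)/def2-SVP moves the barrier, counted from the separated molecules, by 0.8 kcal/mol: the two values count as about the same.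

Two levels remain, and I take them in turn: in electronic energy in the gas phase, the change from B3LYP-D3(BJ)/def2-SVP to PBE0-D3(BJ)/def2-TZVP//B3LYP-D3(BJ)/def2-SVP moves the barrier, counted from the separated molecules, by 0.7 kcal/mol: the two values count as about the same.

That leaves one entry: in electronic energy in the gas phase, the change from B3LYP-D3(BJ)/def2-SVP to ωB97M-V/def2-TZVP//B3LYP-D3(BJ)/def2-SVP raises the barrier, counted from the separated molecules, by 1.8 kcal/mol.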